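`F[B-:7](F)([CH2:3][CH:6]=[CH2:2])[N+:9](C1CCCC1)=[CH2:4]`

How high is the barrier of this step, and how much does that number depend on the level of theory?

Begin with the ring of six reacting atoms at the saddle point, the ring in which the bonds change: it runs through C2, C6, C3, B7, N9 and C4, and the step is drawn as `F[B-:7](F)([CH2:3][CH:6]=[CH2:2])[N+:9](C1CCCC1)=[CH2:4]>>F[B:7](F)[N:9](C1CCCC1)[CH2:4][CH2:2][CH:6]=[CH2:3]`. Read the left side atom by atom. B7 bears a formal negative charge and carries two fluorines, the three-carbon chain through C3, and N9. N9 bears a formal positive charge and carries a cyclopentyl group and a double bond to the methylene carbon C4. The chain on boron ends in a double bond between C6 and C2. Now read the right side. C2-C4 forms and C3-B7 breaks. C6-C3 rises to a double bond, while C2-C6 and N9-C4 each drop to a single bond. The step drawn here, read from left to right, is a transfer of the allyl group from boron to the imine carbon within the adduct of an allylborane with an imine, over a ring of six, giving an aminoborane.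

The saddle point and the minima on both sides were optimised at B3LYP-D3(BJ)/def2-SVP, and every other level here is a single point on those structures. Three questions are open. How high does the saddle point stand above the reactant? What barrier does each of the other levels give? What reaction energy belongs to each level?

Here the level is B3LYP-D3(BJ)/def2-SVP in the gas phase, energies are told in electronic energy and a barrier is measured from the reactant at its lowest located minimum, save where something else is named. For the geometry's own level, the step has a barrier of 6.8 kcal/mol above the reactant at its lowest located minimum, in electronic energy at B3LYP-D3(BJ)/def2-SVP in the gas phase. Take the basis set next: with the same functional on another basis set, the calculation yields a barrier of 6.2 kcal/mol above the reactant at its lowest located minimum, in electronic energy at B3LYP-D3(BJ)/6-31G(d)//B3LYP-D3(BJ)/def2-SVP in the gas phase. Two further levels share the basis set of the geometry's own level. One of them brings a barrier of 4.9 kcal/mol above the reactant at its lowest located minimum, in electronic energy at PBE0-D3(BJ)/def2-SVP//B3LYP-D3(BJ)/def2-SVP in the gas phase. The other brings a barrier of 8.1 kcal/mol above the reactant at its lowest located minimum, in electronic energy at ωB97X-D/def2-SVP//B3LYP-D3(BJ)/def2-SVP in the gas phase. The remaining level has a functional and a basis set of its own, and on the same geometries it yields a barrier of 9.1 kcal/mol above the reactant at its lowest located minimum, in electronic energy at M06-2X/def2-TZVP//B3LYP-D3(BJ)/def2-SVP in the gas phase.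

Now the reaction energies, level by level in the same order. The geometry's own level gives a reaction energy of -22.4 kcal/mol between the reactant and the product, each at its lowest located minimum, in electronic energy at B3LYP-D3(BJ)/def2-SVP in the gas phase. The level with the other basis set gives a reaction energy of -23.0 kcal/mol between the reactant and the product, each at its lowest located minimum, in electronic energy at B3LYP-D3(BJ)/6-31G(d)//B3LYP-D3(BJ)/def2-SVP in the gas phase. The next two levels give, in turn, a reaction energy of -23.9 kcal/mol between the reactant and the product, each at its lowest located minimum, in electronic energy at PBE0-D3(BJ)/def2-SVP//B3LYP-D3(BJ)/def2-SVP in the gas phase and a reaction energy of -25.3 kcal/mol between the reactant and the product, each at its lowest located minimum, in electronic energy at ωB97X-D/def2-SVP//B3LYP-D3(BJ)/def2-SVP in the gas phase. The remaining level gives a reaction energy of -23.6 kcal/mol between the reactant and the product, each at its lowest located minimum, in electronic energy at M06-2X/def2-TZVP//B3LYP-D3(BJ)/def2-SVP in the gas phase.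

What is the shift in the barrier at each level? Keep the same order once more. With B3LYP-D3(BJ)/def2-SVP as the reference, B3LYP-D3(BJ)/6-31G(d)//B3LYP-D3(BJ)/def2-SVP moves the barrier, counted from the reactant at its lowest located minimum, by no more than 0.6 kcal/mol, in electronic energy in the gas phase: the two values count as about the same. Next, with B3LYP-D3(BJ)/def2-SVP as the reference, PBE0-D3(BJ)/def2-SVP//B3LYP-D3(BJ)/def2-SVP gives a barrier, counted from the reactant at its lowest located minimum, that is 1.9 kcal/mol lower, in electronic energy in the gas phase. Then, with B3LYP-D3(BJ)/def2-SVP as the reference, ωB97X-D/def2-SVP//B3LYP-D3(BJ)/def2-SVP gives a barrier, counted from the reactant at its lowest located minimum, that is 1.3 kcal/mol higher, in electronic energy in the gas phase. Finally, with B3LYP-D3(BJ)/def2-SVP as the reference, M06-2X/def2-TZVP//B3LYP-D3(BJ)/def2-SVP gives a barrier, counted from the reactant at its lowest located minimum, that is 2.3 kcal/mol higher, in electronic energy in the gas phase.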